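A sceptic starts with what is drawn, and the reactant end of the path holds two separate molecules, written here with the ring they are said to give: `C[C:8]#[N+:3][N-:6]c1ccccc1.Br[C:7]#[CH:4]>>C[c:8]1[n:3][n:6](-c2ccccc2)[c:7](Br)[cH:4]1`. Read the left side atom by atom. C8 carries a methyl group and is triply bonded to N3. N3 bears the positive formal charge, and N6 bears the negative one along with a phenyl group. In the second molecule, `[CH:4]#[C:7]Br`, C7 carries the bromine and is triply bonded to C4, which keeps its hydrogen. On the right side stands `C[c:8]1[cH:4][c:7](Br)[n:6](-c2ccccc2)[n:3]1`, with a five-membered ring. That ring runs through C8, N3, N6, C7 and C4, with the methyl group on C8, the phenyl group on N6 and the bromine on C7. Two bonds form, C8-C4 and N6-C7. C8 and N6 are the atoms of the first molecule that take a new partner, and C7 and C4 are those of the second. N3 sits between C8 and N6 and gains no new bond. C8-N3 and C4-C7, triple on the left, are ring bonds on the right. The step drawn here, read from left to right, is a 1,3-dipolar cycloaddition of a nitrile imine to an alkyne.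

A drawing gives connections alone; for heights and distances the calculation must speak. In what follows, energies are given in electronic energy at B3LYP-D3(BJ)/def2-SVP in the gas phase and a barrier is counted from the complex of the two partners, unless something else is named. Bond orders are Wiberg bond orders in the IAO basis.

The atoms to watch are C8 and C4, N6 and C7. How far apart are they at the start of the stretch in question? 2% of the way along the stretch of the path in which the bonds change, the electronic energy at B3LYP-D3(BJ)/def2-SVP in the gas phase lies 6.7 kcal/mol above the complex of the two partners; C8-C4 measures 2.55 Å (bond order 0.08), N6-C7 measures 2.73 Å (0.06).

Where, then, does the transition state lie on that stretch? 17% of the stretch of the path in which the bonds change lies before the transition state. And how high is it? The climb comes out as an 8.4 kcal/mol barrier at B3LYP-D3(BJ)/def2-SVP in the gas phase, in electronic energy, above the complex of the two partners. Beside that figure stands a 10.6 kcal/mol barrier at ωB97M-V/def2-TZVP//B3LYP-D3(BJ)/def2-SVP in the gas phase, in electronic energy, above the complex of the two partners. Is a transition state standing there early or late? Early or late is judged here by the bond orders: on average the two forming bonds have come 14% of their way at the transition state (early under 40%, late over 60%), which makes it early; the place on the way, in per cent of the stretch, is a second measure. The path has a single stage.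

Then C8 and C4 again, and N6 and C7: what do they measure at the next point that deserves a check? 25% of the way along the stretch of the path in which the bonds change, the electronic energy at B3LYP-D3(BJ)/def2-SVP in the gas phase lies 7.5 kcal/mol above the complex of the two partners; C8-C4 measures 2.20 Å (bond order 0.33), N6-C7 measures 2.49 Å (0.21).

From the point at 25% of that stretch the energy has 111.8 kcal/mol yet to fall to the minimum at the product end of the path. The calculation finds a -104.3 kcal/mol reaction energy at B3LYP-D3(BJ)/def2-SVP in the gas phase, in electronic energy, between the minima at the two ends of the path.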